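Notes for later, one ring closed two ways. Start with what is drawn. One partner is `C1CC1[C:9](C1CC1)=[S+:6][O-:4]`: a chain of C9, S6 and O4, with a double bond between C9 and S6, a formal plus on S6 and a formal minus on O4. C9 carries two cyclopropyl groups, each a three-membered ring joined to C9 through one of its carbons. O4 carries nothing, and S6 carries nothing beyond its two chain neighbours. The other partner is `FC(F)(F)[C:7]#[CH:8]`: a triple bond between C7 and C8. C7 bears the trifluoromethyl group and C8 bears only a hydrogen. So the chain has two ends, C9 and O4, and the triple bond has two ends, C7 and C8, one substituted and one not.

Each end of the chain has to find one end of the triple bond, and that leaves two pairings. In the substituted carbon at carbon path, `C1CC1[C:9](C1CC1)=[S+:6][O-:4].FC(F)(F)[C:7]#[CH:8]>>FC(F)(F)[C:7]1=[CH:8][O:4][S:6][C:9]1(C1CC1)C1CC1`, C9-C7 forms and O4-C8 forms, and the product is `FC(F)(F)C1=COSC1(C1CC1)C1CC1`. In the substituted carbon at oxygen path, `C1CC1[C:9](C1CC1)=[S+:6][O-:4].FC(F)(F)[C:7]#[CH:8]>>FC(F)(F)[C:7]1=[CH:8][C:9](C2CC2)(C2CC2)[S:6][O:4]1`, C9-C8 forms and O4-C7 forms, and the product is `FC(F)(F)[C:7]1=[CH:8][C:9](C2CC2)(C2CC2)[S:6][O:4]1`. Both products hold a five-membered ring made of the same five atoms: C9, S6, O4, C7 and C8. On both paths C9-S6 drops to a single bond, and the triple bond between C7 and C8 ends as a double bond. In the product with C9 bonded to C7, the two cyclopropyl groups and the trifluoromethyl group stand on neighbouring ring atoms. In the other product the cyclopropyl groups stand beside the hydrogen on C8, and O4 is bonded to C7.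

The forecaster reasoned that C9 with its two cyclopropyl rings should stay away from C7 and its trifluoromethyl group. It reasoned that the small O4 could approach C7 with less trouble. The forecaster reasoned that the trifluoromethyl group would polarize the triple bond and leave C8 as the site where a nucleophilic end should bond. It thought that C9 would be the nucleophilic end of the chain, which is probably a mistake, as in such a chain that end is usually the oxygen. The forecaster expected that the substituted carbon at oxygen path would have the lower barrier. It guessed a definite gap between the two barriers as well.

What follows is electronic energy at ωB97M-V/def2-TZVP on geometries from B3LYP-D3(BJ)/def2-SVP in the gas phase wherever nothing else is named, with each barrier counted from the separated molecules. The order of the two barriers: the blind forecast that the substituted carbon at oxygen path would have the lower barrier does not hold: the barrier in electronic energy above the separated molecules at ωB97M-V/def2-TZVP//B3LYP-D3(BJ)/def2-SVP in the gas phase on the substituted carbon at oxygen path, 21.1 kcal/mol, is higher than that on the substituted carbon at carbon path, 18.7 kcal/mol. As for their spacing, the blind forecast of 3.0 kcal/mol for the gap by which the substituted carbon at oxygen path would lie below the other, both barriers taken in electronic energy above the separated molecules at ωB97M-V/def2-TZVP//B3LYP-D3(BJ)/def2-SVP in the gas phase, came out 5.4 kcal/mol too large.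

The substituted carbon at carbon path is favoured over the substituted carbon at oxygen path, of the paths computed. In numbers, the barrier in electronic energy above the separated molecules at ωB97M-V/def2-TZVP//B3LYP-D3(BJ)/def2-SVP in the gas phase of the substituted carbon at carbon path lies 2.4 kcal/mol below that of the substituted carbon at oxygen path.

Now the saddle points. One convention before any bond is followed: by bond order is meant the Wiberg bond order in the IAO basis, at B3LYP-D3(BJ)/def2-SVP. On both paths the reacting atoms form a ring of five atoms at the transition state. The optimised structure for the C9-C7 pairing has 2.53 Å for C9-C7 and 1.90 Å for O4-C8 at the transition state of the substituted carbon at carbon path. It comes with a synchronicity of 0.75 at the transition state of the substituted carbon at carbon path, and on average the two forming bonds stand at 29% of their change in bond order at the transition state of the substituted carbon at carbon path. Turning to the C9-C8 pairing, the saddle point has 2.29 Å for C9-C8 and 2.03 Å for O4-C7 at the transition state of the substituted carbon at oxygen path. There the calculation finds a synchronicity of 0.99 at the transition state of the substituted carbon at oxygen path, and on average the two forming bonds stand at 30% of their change in bond order at the transition state of the substituted carbon at oxygen path.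

What separates the two saddle points? Two measures can be laid next to each other: the synchronicity and the mean progress of the forming bonds. The synchronicity at the transition state of the substituted carbon at carbon path, 0.75, is smaller than that at the transition state of the substituted carbon at oxygen path, 0.99. On progress, the mean share of their change in bond order that the two forming bonds have made at the transition state of the substituted carbon at oxygen path, 30%, and that at the transition state of the substituted carbon at carbon path, 29%, are about the same. The transition state is early in both paths.

Next the two products. The reaction energy in electronic energy between the separate, relaxed molecules of the two sides at ωB97M-V/def2-TZVP//B3LYP-D3(BJ)/def2-SVP in the gas phase on the substituted carbon at oxygen path, -52.3 kcal/mol, is higher than that on the substituted carbon at carbon path, -55.8 kcal/mol. One last pair of barriers to keep on this page: the barrier in electronic energy above the separated molecules at B3LYP-D3(BJ)/def2-SVP in the gas phase on the substituted carbon at carbon path, 8.0 kcal/mol, is lower than that on the substituted carbon at oxygen path, 12.2 kcal/mol.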